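Start with what the forecaster had on the desk: the two structures, the list of bonds that change, the level of theory, the medium and the question asked, and not one number from the calculation. You stand in the same place now, so let us read the drawing together. Partner A is `C[N+:8](=[NH:2])[NH-:3]`, which bears N2, N3 and N8, and partner B is `[CH2:6]=[CH2:1]`, which bears C1 and C6. In partner A the central N8 carries the methyl group and is bonded to both N2 and N3, and each of those end nitrogens bears a hydrogen. As drawn, N8 bears the formal positive charge and N3 the formal negative one, with a double bond from N8 to N2. Partner B is a plain two-carbon alkene, with its double bond between C1 and C6. What must happen? N2-C6 forms, N3-C1 forms, and a five-membered ring closes through N8.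

What would you reason from that? The forecaster reasoned that the negative charge was shared between N2 and N3. It concluded that the two ends would act almost alike, and that the new bonds would be similar in length. It expected both to be long at the saddle point. It guessed that N3-C1 would be marginally shorter than N2-C6, with N3 as the formal anion. The forecaster argued that two strong sigma bonds would replace weaker pi bonds, and that a charge-separated partner would be neutralised. A step that exothermic should pass through an early transition state.

How high should the barrier be? The forecaster reasoned that partner A would already be bent toward the shape it needed. It thought that little bending energy would then be required. It also expected a high-lying occupied orbital on partner A to interact well with the empty orbital of partner B. The methyl group on N8 should help a little as a mild donor. From these points the forecaster inferred its figure for the barrier above the separated molecules with zero-point energy included.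

Now to the calculation, beginning at the saddle point, which has a single imaginary frequency of 443i cm-1. N2-C6 makes up 48% of the stretching of the two forming bonds in the imaginary mode, and N3-C1 makes up 52% of the stretching of the two forming bonds in the imaginary mode. Where do the atoms stand at this point? The optimised structure has N2-C6 measuring 2.07 Å at the transition state. The forecast of 2.28 Å for N2-C6 is 0.21 Å longer than the calculated value. At the other end of partner A, the same structure shows N3-C1 measuring 2.14 Å. The forecast of 2.24 Å for N3-C1 is 0.10 Å longer than the calculated value and counts as a hit. But the guess that N3-C1 would be marginally shorter than N2-C6 does not hold: here it is the longer of the two. For scale, the finished ring has N2-C6 measuring 1.47 Å at the product end of the path and N3-C1 measuring 1.49 Å.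

Lengths are one measure; now for a second. Before you read it, note that charges are IAO charges and bond orders are Wiberg bond orders in the IAO basis, at B3LYP-D3(BJ)/def2-SVP. At the saddle point the calculation finds an N2-C6 bond order of 0.45 at the transition state and an N3-C1 bond order of 0.43. N2-C6 has covered 44% of the way to its product bond order, and N3-C1 has covered 42% of the way to its product bond order. The bonds already present in the partners stand at an N2-N8 bond order of 1.27, an N8-N3 bond order of 1.31 and a C6-C1 bond order of 1.50. On average the two forming bonds stand at 43% of their change in bond order. What kind of transition state is this, then? As for its place on the path, the blind forecast that the transition state would be early does not hold: the saddle point is central. Along the path N2-C6 and N3-C1 change together, with a synchronicity of 0.98 at the transition state.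

What does reaching this point cost you? Energies are given in electronic energy with zero-point energy at ωB97X-D/def2-TZVP//B3LYP-D3(BJ)/def2-SVP in the gas phase, unless something else is named, and a barrier is counted from the separated molecules. Begin with the shapes of the partners: the electronic distortion energy of partner B at B3LYP-D3(BJ)/def2-SVP in the gas phase, 8.9 kcal/mol, is smaller than that of partner A, 16.6 kcal/mol. Next comes an electronic interaction energy of -14.7 kcal/mol between the two distorted partners at the transition state at B3LYP-D3(BJ)/def2-SVP in the gas phase. From the two molecules to the finished ring, the calculation arrives at a -29.0 kcal/mol reaction energy in electronic energy with zero-point energy between the separate, relaxed molecules of the two sides at ωB97X-D/def2-TZVP//B3LYP-D3(BJ)/def2-SVP in the gas phase. And the climb? One figure is a 10.7 kcal/mol barrier in electronic energy above the separated molecules at B3LYP-D3(BJ)/def2-SVP in the gas phase. The figure that counts here is a 19.0 kcal/mol barrier in electronic energy with zero-point energy above the separated molecules at ωB97X-D/def2-TZVP//B3LYP-D3(BJ)/def2-SVP in the gas phase. The blind forecast of 11.0 kcal/mol for the barrier in electronic energy with zero-point energy above the separated molecules at ωB97X-D/def2-TZVP//B3LYP-D3(BJ)/def2-SVP in the gas phase lies 8.0 kcal/mol under the calculated value.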